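Notes to self, groups first, straight off the drawing: `FC(F)(F)O[C:1]1=[C:5](Cl)[CH2:2][N:9]=[N:6][CH2:3]1>>FC(F)(F)O[C:1]([C:5](Cl)=[CH2:2])=[CH2:3].[N:9]#[N:6]`. On the left stands `FC(F)(F)O[C:1]1=[C:5](Cl)[CH2:2][N:9]=[N:6][CH2:3]1`, a six-membered ring of four carbons and two nitrogens. Reading round it: C1, C5, C2, N9, N6, C3, and back to C1. C1 carries a trifluoromethoxy group, bound through its oxygen. C5 carries a chlorine. These two carbons are the ends of the ring's carbon-carbon double bond. C2 and C3 are methylene carbons, each with two hydrogens. N9 and N6 share the ring's nitrogen-nitrogen double bond and carry no substituent. The neighbours of the two methylene carbons differ: C2 stands next to C5 with its chlorine, and C3 stands next to C1 with its trifluoromethoxy group. On the other side, C2 is bonded to N9 and C3 to N6. On the right stand two molecules, the diene `C=C(Cl)C(=C)OC(F)(F)F` and `N#N`. As drawn, from left to right, this step is a retro-Diels-Alder loss of dinitrogen from a 3,6-dihydropyridazine to a diene.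

Now the bookkeeping, bond by bond. Two bonds break, and both are ring bonds from carbon to nitrogen: C2-N9 breaks, and C3-N6 breaks. The ring is open in the product, and the two nitrogens leave as a molecule of their own. N6-N9 rises to a triple bond. On the carbon side, C2-C5 rises to a double bond and C1-C3 rises to a double bond, while C5-C1 drops to a single bond. The four carbons C2, C5, C1 and C3 stay linked in that order as an open chain, with the two methylene carbons at its ends. The substituents stay where they were drawn: the chlorine on C5 and the trifluoromethoxy group on C1, now on the two inner carbons of the chain, bonded to each other through C5-C1. Each methylene carbon keeps its two hydrogens.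

So the two bonds to watch along the path are C2-N9 and C3-N6. How far have they come at the saddle point, and where does that stand among steps of the same class?

Energies are electronic, at B3LYP-D3(BJ)/def2-SVP in the gas phase, counted from the minimum at the reactant end of the path; how far a bond has come means the share made of its change in Wiberg bond order between the path's two ends. The barrier comes to 10.2 kcal/mol, the reaction energy to -32.9 kcal/mol. The saddle point has C2-N9 at 1.83 Å (bond order 0.59) and C3-N6 at 1.84 Å (bond order 0.58). At the saddle point the two breaking bonds have come 39% of their way on the mean; its class, 274 steps computed alike, has a median of 38%, with eight of ten from 35% to 41%: this step lies inside that span. Up to a reaction energy of -31.5 kcal/mol, their median, these steps make up the more downhill half, with saddle points at a median of 38%; the other half at 39%: within a point of each other: in this class the two halves do not part; this step is of the more downhill half. Beside two other classes computed alike, from the most downhill on, each with its median reaction energy and the median of how far the bonds have come at its saddle points: this step's class, 274 steps: -31.5 kcal/mol, 38%; a transfer of two hydrogens from an amine borane to an imine, 36 steps: -19.1 kcal/mol, 38%; a [1,7]-sigmatropic hydrogen shift, 67 steps: -3.7 kcal/mol, 49%. In this step's class the bonds have come within 3 points of the class's median in eight of ten or more of the steps: so much to allow for on a next step of the class. With the geometries unchanged, a better level, ωB97M-V/def2-TZVP, gives this step a reaction energy of -38.1 kcal/mol. At ωB97M-V/def2-TZVP the median reaction energy for this step's class would be about -36 kcal/mol in place of -31.5 kcal/mol.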